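`[CH:3]#[N+:5][O-:6].CC(C)OC(=O)[CH:9]=[CH2:2]>>CC(C)OC(=O)[C@H:9]1[O:6][N:5]=[CH:3][CH2:2]1`

`[CH:3]#[N+:5][O-:6].N#CCOC(=O)[CH:9]=[CH2:2]>>N#CCOC(=O)[C@@H:9]1[O:6][N:5]=[CH:3][CH2:2]1`

One class holds both reactions shown: taken from left to right as drawn, either one is a 1,3-dipolar cycloaddition of a nitrile oxide to an alkene.

Both the isopropyl member and the cyanomethyl member start from the same nitrile oxide, `[CH:3]#[N+:5][O-:6]`, a chain of C3, N5 and O6 with a formal plus charge on N5 and a formal minus charge on O6. The second molecule on the left-hand side is in each case an alkene with a bare methylene end at C2 and an ester group on C9. The right-hand side is a single molecule, built around a five-membered ring of C9, O6, N5, C3 and C2. Two bonds form: C3-C2 and O6-C9. C2-C9 drops to a single bond, C3-N5 goes from triple to double, and the formal charges on N5 and O6 are gone. As drawn, no bond breaks outright. The one change from member to member lies at the far end of the ester: the isopropyl group in one, the cyanomethyl group, a methylene carrying a cyano group, in the other. On both sides of the arrow this group is bonded to the single-bonded ester oxygen. That oxygen sits on the carbonyl carbon, and the carbonyl carbon sits on C9, so the group stands two atoms away from C9 and has none of the changing bonds on it.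

Reactants and products keep the structures optimised at B3LYP-D3(BJ)/def2-SVP, where their harmonic frequencies are computed as well; right-hand side less left-hand side, taken between the separate, relaxed molecules of the two sides: that is either member's reaction energy; which member has the lower, that is the more negative, reaction energy is said only for differences above 1.0 kcal/mol; the four reaction energies are computed at B3LYP-D3(BJ)/def2-SVP for the gas phase; the conditions behind a free energy are an ideal gas at 1 atm for each molecule, and 298.15 K; where two molecules become one, the free motion of two is traded for vibration in one, and the entropy so lost puts the reaction energy in free energy above the electronic one.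

Taken in electronic energy, the reaction energy is -40.3 kcal/mol in the isopropyl member's case and -39.3 kcal/mol in the cyanomethyl member's; neither is named as the lower, since 1.0 kcal/mol is too close to call.

In free energy the reaction energy of the isopropyl member is -24.4 kcal/mol and that of the cyanomethyl member -23.3 kcal/mol, so that the isopropyl member lies 1.1 kcal/mol lower.

Subtracting the isopropyl member's reaction energy from the cyanomethyl member's gives the energy of a formal exchange: the cyanomethyl member's reaction forwards, the isopropyl member's backwards.

From electronic energy to free energy, +15.9 kcal/mol is the shift of the isopropyl member's reaction energy and +16.0 kcal/mol that of the cyanomethyl member's; with its sign, the difference is +1.0 kcal/mol before and +1.1 kcal/mol after the change, 0.1 kcal/mol apart.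

In this class, where 865 pairs of 961 reactions are counted, one reaction energy shifts by 17.2 kcal/mol and a pair's difference by 0.5 kcal/mol (median sizes); in eight pairs out of ten the difference changes by 1.0 kcal/mol at most; a lower member can be named in electronic energy in 624 pairs: in free energy the same member is lower in 553, the other in none, and the call is too close in 71; the pairs counted for the class include this pair.

For a pair of the class that was not counted, take the difference as it stands in electronic energy and use that value in free energy: eight pairs out of ten stay within 1.0 kcal/mol; the ranking is kept in 553 of 624 ranked pairs; one reaction energy alone shifts by 17.2 kcal/mol in the median, at least double the 0.5 kcal/mol of a difference; the counts compare one setting with the other and give no verdict on the harmonic treatment.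

In this pair the difference changes by 0.1 kcal/mol, within the rule's 1.0 kcal/mol; in electronic energy no lower member can be named, while in free energy the isopropyl member lies lower.

How often such an estimate holds was counted on some computed cases of the class; for further cases it may hold less often.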